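The bonds to be made in `O=[C:3]=[C:6](Cl)Cl.CC[C:8]#[C:2]COC>>CC[C:8]1=[C:2](COC)[C:6](Cl)(Cl)[C:3]1=O` are C6-C2 and C3-C8, and the drawing has none that breaks outright. Of the drawn multiple bonds, C6-C3 drops to a single bond, and C8-C2, drawn triple, drops to a double bond. The step drawn here, read from left to right, is a [2+2] cycloaddition of a ketene with an alkyne to a cyclobutenone. Partner A is `O=[C:3]=[C:6](Cl)Cl`, which bears C3 and C6, and partner B is `CC[C:8]#[C:2]COC`, which bears C2 and C8.

The substituents can be read off directly. C3 carries the oxygen and C6 both chlorines, while C8 bears an ethyl group and C2 a methoxymethyl group. The product contains a four-membered ring with a ketone in it. The structures leave several questions open. Do the two new bonds grow in step, or does one of them come first? Where on the path does the saddle point lie? Which partner gives up electrons? How high is the climb, and what does it cost to bend each molecule into shape?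

The optimised saddle point, with a single imaginary frequency of 163i cm-1, has lengths of 2.84 Å for C6-C2 and 1.78 Å for C3-C8 at the transition state. Charges are IAO charges and bond orders are Wiberg bond orders in the IAO basis, at B3LYP-D3(BJ)/def2-SVP. The new bonds appear there with a C6-C2 bond order of 0.09 at the transition state and a C3-C8 bond order of 0.50. The drawn multiple bonds stand at a C6-C3 bond order of 1.47 and a C8-C2 bond order of 2.26. C3-C8 is further along than C6-C2 at the transition state: C6-C2 has made 9% of its change in bond order at the transition state, and C3-C8 has made 49% of its change in bond order. What moves across the saddle point? C3-C8 makes up 95% of the stretching of the two forming bonds in the imaginary mode. As for the position on the path, the two forming bonds have made 29% of their change in bond order on average at the transition state, and this is an early transition state.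

Now the direction of electron flow. The gap from the HOMO of partner A to the LUMO of partner B at B3LYP-D3(BJ)/def2-SVP, 7.4 eV, is larger than the gap from the HOMO of partner B to the LUMO of partner A at B3LYP-D3(BJ)/def2-SVP, 4.4 eV. The charges of the calculation run the same way: partner B has given up 0.33 e of charge at the transition state. The carbon bearing the oxygen shows a charge of 0.42 e on C3 at the reactant end of the path and a charge of 0.30 e on C3 at the transition state.

That leaves the energies. Unless something else is named, barriers are counted from the complex of the two partners and given in electronic energy, in the gas phase, at ωB97M-V/def2-TZVP//B3LYP-D3(BJ)/def2-SVP. The calculation arrives at a barrier that comes to 15.8 kcal/mol above the complex of the two partners, in electronic energy at ωB97M-V/def2-TZVP//B3LYP-D3(BJ)/def2-SVP in the gas phase. For the cost of bending each partner, the 25.3 kcal/mol of electronic energy to distort partner A, the 6.1 kcal/mol of electronic energy to distort partner B and the electronic interaction energy of -27.1 kcal/mol between them add up to the barrier of 4.3 kcal/mol in electronic energy above the separated molecules at B3LYP-D3(BJ)/def2-SVP in the gas phase. The step ends with a -53.5 kcal/mol reaction energy between the minima at the two ends of the path, in electronic energy at ωB97M-V/def2-TZVP//B3LYP-D3(BJ)/def2-SVP in the gas phase.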